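Let us put on the board what the forecaster could see, and what it could see nothing of. It had the two drawn structures, the reactant `C[C@H:7]([O:5]N)[CH:6](O)[OH:2]` and the product `C[C@@H:7]([OH:2])[C@@H:6](O)[O:5]N`, the list of bonds that change, and the level and medium of the calculation. It had no geometry of the saddle point and no energy of any kind.

We read the drawing ourselves. In the reactant, C7 carries a methyl group and the aminooxy group, bound through O5. Its neighbour C6 carries two hydroxyl groups, and one of them is O2. In the product the two oxygens have changed places. C6-O2 breaks and C7-O5 breaks. C6-O5 forms and C7-O2 forms. That makes four changing bonds, and the reacting atoms C6, O2, C7 and O5 form a ring of four atoms at the transition state. The product side is one molecule.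

Now the reasoning from the structures alone. The forecaster pictured both oxygens bridging the two carbons in a single event, each oxygen partly bonded to both carbons. It reasoned that such an exchange should cost a great deal, because positive charge would have to build on both carbons while the bridging overlap would be poor. The forecaster thought that some features would soften the cost. It argued that the lone pairs of oxygen could hold a bridge, that the second hydroxyl group on C6 could help the loosening of C6-O2, and that the nitrogen on O5 should weaken the bond of O5 to carbon. The forecaster concluded that the barrier would be a high one all the same, since it saw no ionic alternative in the gas phase and no release to compensate. On the look of the saddle point, the forecaster judged the two sides to be close in energy, because each has a carbon with two oxygens beside a carbon with one oxygen and a methyl group. It inferred that the transition state would be central. For O5 the forecaster assumed that a breaking bond would be a little shorter than a forming one, so it expected C7-O5 to be the shorter contact and C6-O5 the longer.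

We turn to the calculation, geometry first. At the saddle point it gives 2.04 Å for C6-O2 and 1.98 Å for C7-O5 and 2.11 Å for C6-O5 and 1.94 Å for C7-O2 at the transition state. For O5 between its two carbons, C7-O5 at the transition state, 1.98 Å, is shorter than C6-O5, 2.11 Å.

How far has each bond changed in that one picture? A word on definitions: the bond orders are of Wiberg's kind, in the IAO basis and the charges are IAO charges, at B3LYP-D3(BJ)/def2-SVP on the data set's geometries. For the two bonds that break, C6-O2 stands at 70% of its change in bond order at the transition state, and C7-O5 stands at 64% of its change in bond order. For the two that form, C6-O5 stands at 25% of its change in bond order, and C7-O2 stands at 40% of its change in bond order. At C6 we can set the two oxygens side by side: C6-O2 is further along than C6-O5 at the transition state. Over the whole ring, on average the four forming and breaking bonds stand at 50% of their change in bond order at the transition state. The charges on the two oxygens come out as O5 with a charge of -0.50 e and O2 with a charge of -0.70 e.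

Now we need energies, and a convention for them: energies are given in electronic energy at B3LYP-D3/TZVP in the gas phase, unless something else is named, and a barrier is counted from the reactant as the data set optimised it on its own. The RGD1 data set gives the energies, at B3LYP-D3/TZVP; ours, on the set's geometries, are the bond orders and charges, at B3LYP-D3(BJ)/def2-SVP; the set assigned the saddle point to this reaction with a trained classifier, and it reports no path followed from it at a DFT level. The data set lists this step in the opposite direction: the side told here as the reactant is the one that it lists as the product, and the barrier told here is counted from the data set's own energies of the saddle point and of that side.

For the climb the calculation gives a 70.6 kcal/mol barrier in electronic energy at B3LYP-D3/TZVP in the gas phase (above the reactant as the data set optimised it on its own). Between the two sides it gives a -5.2 kcal/mol reaction energy in electronic energy at B3LYP-D3/TZVP in the gas phase (between the molecules of the two sides, each as the data set optimised it on its own). For the way back it gives a 75.8 kcal/mol reverse barrier in electronic energy at B3LYP-D3/TZVP in the gas phase (above the product as the data set optimised it on its own).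

That leaves the verdicts, item by item. On the barrier: the blind forecast of 50.0 kcal/mol for the barrier in electronic energy at B3LYP-D3/TZVP in the gas phase (above the reactant as the data set optimised it on its own) lies 20.6 kcal/mol under the calculated value. On the position of the saddle point: the blind forecast that the transition state would be central holds: this is a central transition state. On the breaking bond at O5: the blind forecast of 1.95 Å for C7-O5 at the transition state is 0.03 Å shorter than the calculated value and counts as a hit. On the forming bond at O5: the forecast of 2.10 Å for C6-O5 is 0.01 Å shorter than the calculated value and counts as a hit.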